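`C[N:3]=[N+:1]=[N-:6].c1coc([C:9]#[CH:7])c1`

This case turns on a ring of five reacting atoms, N3, N1, N6, C7 and C9, in the reaction `C[N:3]=[N+:1]=[N-:6].c1coc([C:9]#[CH:7])c1>>C[n:3]1[n:1][n:6][cH:7][c:9]1-c1ccco1`. The step drawn here, read from left to right, is a 1,3-dipolar cycloaddition of an azide to an alkyne.

The azide `C[N:3]=[N+:1]=[N-:6]` is a chain of three nitrogens: N3 carries the methyl group, N1 stands in the middle with a formal positive charge, and N6 at the open end bears a formal negative charge. The alkyne `[CH:7]#[C:9]c1ccco1` supplies the other two ring atoms: C7 is the terminal carbon and bears a hydrogen, while C9 is bonded to the furan ring. Two bonds form, N3-C9 and N6-C7. Each joins one end of the nitrogen chain to one end of the carbon-carbon triple bond, so the chain and the alkyne unit close into a ring. In the drawn product `C[n:3]1[n:1][n:6][cH:7][c:9]1-c1ccco1` this ring has five atoms, with the methyl group on N3 and the furan ring on C9, and these two substituted atoms are neighbours. Between N3 and N6 stands N1, which is bonded to neither carbon in the product. The drawing also fixes which end goes where: the methyl-bearing nitrogen meets the furan-bearing carbon, and N6 meets C7.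

The account of the two new bonds is given in lengths and bond orders, and by bond order is meant the Wiberg bond order in the IAO basis. As for energies, here the level is B3LYP-D3(BJ)/def2-SVP in the gas phase, energies are told in electronic energy and a barrier is measured from the complex of the two partners, save where something else is named.

In the calculation, the pairs to look at are N3 with C9 and N6 with C7: the point at 1% of the stretch of the path in which the bonds change has an electronic energy at B3LYP-D3(BJ)/def2-SVP in the gas phase of 12.4 kcal/mol above the complex of the two partners, with 2.51 Å for N3-C9 (bond order 0.07), 2.49 Å for N6-C7 (0.07).

Where does the transition state lie? 30% of the stretch of the path in which the bonds change lies before the transition state.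

How far have the forming bonds come at the transition state, by bond order? The two forming bonds have made 22% of their change in bond order at the transition state, on average: by that measure (under 40% early, over 60% late) it is early; where it lies on the way, in per cent of the stretch, is another measure.

How high does the transition state stand? The calculation finds a barrier of 19.5 kcal/mol in electronic energy above the complex of the two partners at B3LYP-D3(BJ)/def2-SVP in the gas phase, beside a barrier of 23.3 kcal/mol in electronic energy above the complex of the two partners at ωB97M-V/def2-TZVP//B3LYP-D3(BJ)/def2-SVP in the gas phase.

Along the path the bonds change in one stage.

Turn again to N3-C9 and N6-C7: the point at 75% of the stretch of the path in which the bonds change has an electronic energy at B3LYP-D3(BJ)/def2-SVP in the gas phase of 21.4 kcal/mol below the complex of the two partners, with 1.76 Å for N3-C9 (bond order 0.86), 1.56 Å for N6-C7 (1.06). The path goes on beyond the point at 75% of that stretch: the energy there is still 48.7 kcal/mol above the minimum at the product end of the path. For the step as drawn, the calculation gives a reaction energy of -70.1 kcal/mol in electronic energy between the minima at the two ends of the path at B3LYP-D3(BJ)/def2-SVP in the gas phase.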